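`COC(=O)C[NH2+:8][BH3-:7].CC(C)(Br)[CH:2]=[O:5]`

Nitrogen N8 carries H8, boron B7 and a methylene that leads on to the ester group. Boron B7 carries H7 and two further hydrogens. Carbon C2 is the aldehyde carbon, double-bonded to O5 and joined to a carbon that bears bromine and two methyl groups. The step as drawn is `COC(=O)C[NH2+:8][BH3-:7].CC(C)(Br)[CH:2]=[O:5]>>COC(=O)C[NH:8][BH2:7].CC(C)(Br)[CH2:2][OH:5]`.

The step drawn here, read from left to right, is a transfer of two hydrogens from an amine borane to a carbonyl group.

Which bonds change? H8-N8 and B7-H7 break, H8-O5 and H7-C2 form, and C2-O5 drops to a single bond.

What might one foresee from these structures? The forecaster pictured hydride and proton moving together, with no charged intermediate to build up. The forecaster reasoned that the ester group would ease the loss of H8 and weaken the hydride donation from B7, and that the two effects would roughly cancel. The forecaster expected the bromine to make C2 a better hydride acceptor. The forecaster thought the two methyl groups and the bromine would hinder the approach of the borane. A barrier above that of a small unsubstituted aldehyde should result, and the polarised carbonyl and the cooperative proton transfer should keep it down. The forecaster reasoned that a weak boron-hydrogen bond and a nitrogen-hydrogen bond would be traded for a carbon-hydrogen bond, an oxygen-hydrogen bond and a boron-nitrogen pi interaction, at the cost of the carbonyl pi bond. It expected the step to run downhill.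

How high is the barrier? Energies are given in electronic energy at ωB97M-V/def2-TZVP//B3LYP-D3(BJ)/def2-SVP in the gas phase and a barrier is counted from the separated molecules, unless something else is named. The calculation places the saddle point at a barrier of 3.6 kcal/mol at ωB97M-V/def2-TZVP//B3LYP-D3(BJ)/def2-SVP in the gas phase, in electronic energy, above the separated molecules. The blind forecast of 17.0 kcal/mol for the barrier in electronic energy above the separated molecules at ωB97M-V/def2-TZVP//B3LYP-D3(BJ)/def2-SVP in the gas phase lies 13.4 kcal/mol over the calculated value.

What happens to that number as the kind of energy changes? Zero-point energy is the vibrational energy that a molecule keeps even in its lowest state. The first entry on this road is a barrier of 3.3 kcal/mol at ωB97M-V/def2-TZVP//B3LYP-D3(BJ)/def2-SVP in the gas phase, in electronic energy with zero-point energy, above the separated molecules. Enthalpy brings a barrier of 2.5 kcal/mol at ωB97M-V/def2-TZVP//B3LYP-D3(BJ)/def2-SVP in the gas phase, in enthalpy, above the separated molecules. The free-energy values open with a barrier of 16.6 kcal/mol at ωB97M-V/def2-TZVP//B3LYP-D3(BJ)/def2-SVP in the gas phase, in free energy (harmonic, 1 atm), above the separated molecules. At B3LYP-D3(BJ)/def2-SVP in the gas phase, free energy (harmonic, 1 atm) in place of electronic energy raises the barrier, counted from the separated molecules, by 13.0 kcal/mol. The treatment of the low modes yields a barrier of 17.6 kcal/mol at ωB97M-V/def2-TZVP//B3LYP-D3(BJ)/def2-SVP in the gas phase, in free energy (low modes after Grimme, 1 atm), above the separated molecules. The change of standard state comes next, with a barrier of 14.7 kcal/mol at ωB97M-V/def2-TZVP//B3LYP-D3(BJ)/def2-SVP in the gas phase, in free energy (harmonic, 1 M), above the separated molecules. The same change for the Grimme treatment yields a barrier of 15.7 kcal/mol at ωB97M-V/def2-TZVP//B3LYP-D3(BJ)/def2-SVP in the gas phase, in free energy (low modes after Grimme, 1 M), above the separated molecules.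

Where does the step lead? The path ends at a reaction energy of -22.6 kcal/mol at ωB97M-V/def2-TZVP//B3LYP-D3(BJ)/def2-SVP in the gas phase, in electronic energy, between the minima at the two ends of the path. A second figure is a reaction energy of -22.6 kcal/mol at B3LYP-D3(BJ)/def2-SVP in the gas phase, in electronic energy, between the minima at the two ends of the path. A third figure is a reaction energy of -24.5 kcal/mol at ωB97M-V/def2-TZVP//B3LYP-D3(BJ)/def2-SVP in the gas phase, in electronic energy, between the separate, relaxed molecules of the two sides. The blind forecast of -23.0 kcal/mol for the reaction energy in electronic energy between the separate, relaxed molecules of the two sides at ωB97M-V/def2-TZVP//B3LYP-D3(BJ)/def2-SVP in the gas phase lies 1.5 kcal/mol over the calculated value and counts as a hit.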